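`[CH2:1]=[O+:7][O-:3].N#Cc1cccc([CH:2]=[CH2:6])c1`

One group changes, and it is the group on C2. I write both reactions down, the 3-cyanophenyl member and then the cyclopropyl member: `[CH2:1]=[O+:7][O-:3].N#Cc1cccc([CH:2]=[CH2:6])c1>>N#Cc1cccc([C@@H:2]2[O:3][O:7][CH2:1][CH2:6]2)c1` and `[CH2:1]=[O+:7][O-:3].C1CC1[CH:2]=[CH2:6]>>C1CC1[C@H:2]1[O:3][O:7][CH2:1][CH2:6]1`. The other reactant is the same in both, `[CH2:1]=[O+:7][O-:3]`. I read the labels. C1 is the carbon end of that reactant and O3 its oxygen end. C6 is the methylene end of the alkene, and C2 is its other carbon. Two bonds form: C1-C6 and O3-C2. The product holds a five-membered ring.

Now I place the change. The varied group stands on C2, an atom that gains a bond in this step. C6 is its neighbour, and C6 gains a bond too. Three questions, then. What happens to the barrier? Does O3-C2 look different from one member to the other? Does C1-C6?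

I need energies, and I fix their meaning once: the level is ωB97M-V/def2-TZVP//B3LYP-D3(BJ)/def2-SVP in the gas phase and the energies are given in electronic energy, unless something else is named; a barrier is counted from the separated molecules. The members are compared by their endo transition states, and the exo ones are left out. I start with the barrier. In the calculation, going from the cyclopropyl member to the 3-cyanophenyl member lowers the barrier in electronic energy above the separated molecules at ωB97M-V/def2-TZVP//B3LYP-D3(BJ)/def2-SVP in the gas phase by 1.5 kcal/mol, from -2.8 kcal/mol to -4.3 kcal/mol.

Now I look at each transition state in turn. I begin at C2, the atom that carries the group. Its new bond is O3-C2. The 3-cyanophenyl member has an O3-C2 distance of 2.52 Å at the transition state of the 3-cyanophenyl member. The cyclopropyl member has an O3-C2 distance of 2.55 Å at the transition state of the cyclopropyl member. I write those two down and move one atom along. C6 is next, with its new bond C1-C6. Here C1-C6 at the transition state of the cyclopropyl member, 2.35 Å, is shorter than that bond at the transition state of the 3-cyanophenyl member, 2.50 Å.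

Lengths are one measure. How far has each bond come in bond order? I fix the scale: the bond orders are of Wiberg's kind, in the IAO basis, at B3LYP-D3(BJ)/def2-SVP. For O3-C2, the share of its change in bond order that O3-C2 has made at the transition state of the cyclopropyl member, 16%, and that at the transition state of the 3-cyanophenyl member, 12%, are about the same. For C1-C6, the share of its change in bond order that C1-C6 has made at the transition state of the 3-cyanophenyl member, 18%, is smaller than that at the transition state of the cyclopropyl member, 24%. Where do the two saddle points stand on the path? The transition state is early in both members.

Where does each reaction end? Each closes its ring and keeps its own group on it. For the two ends of the path, the reaction energy in electronic energy between the separate, relaxed molecules of the two sides at ωB97M-V/def2-TZVP//B3LYP-D3(BJ)/def2-SVP in the gas phase for the cyclopropyl member, -72.0 kcal/mol, is lower than that for the 3-cyanophenyl member, -70.3 kcal/mol. What of the barriers with the method used for the geometries? The barrier in electronic energy above the separated molecules at B3LYP-D3(BJ)/def2-SVP in the gas phase for the cyclopropyl member, -6.7 kcal/mol, and that for the 3-cyanophenyl member, -7.1 kcal/mol, are about the same.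

I hold the two barriers and the distances, and I put one question to them. Does the barrier go along with the C1-C6 distance at the transition state?

In this pair the lower barrier in electronic energy above the separated molecules at ωB97M-V/def2-TZVP//B3LYP-D3(BJ)/def2-SVP in the gas phase goes with the longer C1-C6 distance at the transition state.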